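The structures as drawn put an aryl ring on one alkyne carbon and a methyl group on sulfur: `Brc1ccc([C:6]#[CH:9])cc1.C[S:2][OH:5]>>C[S@@:2](/[CH:9]=[CH:6]/c1ccc(Br)cc1)=[O:5]`. As drawn, from left to right, this step is a syn addition of a sulfenic acid to an alkyne over five centres, giving the vinyl sulfoxide. The alkyne is terminal: C6 carries the para-bromophenyl group, and C9 carries one hydrogen. In the sulfenic acid, S2 is bonded to the methyl carbon and to O5, and O5 carries H5. Two bonds form and one breaks. C9-S2 forms, joining the sulfur to the terminal alkyne carbon. C6-H5 forms at the carbon that bears the aryl ring. O5-H5 breaks, so H5 passes from O5 to C6. The C6-C9 triple bond drops to a double bond. The sulfur-oxygen bond is drawn single in the acid and double in the product. In the product, S2 bears the methyl group, O5 and C9, and it is drawn as a stereocentre with a defined configuration. Across the C6-C9 double bond, the aryl ring stands trans to S2 and H5 stands cis to S2. Each barrier stands above the separated molecules; no structure was relaxed in a solvent model: each such model acts on the gas-phase geometries as they are; all barriers rest on electronic energies from B3LYP-D3(BJ)/def2-SVP. In the gas phase this step's barrier is 9.2 kcal/mol; in a conductor-like polarizable continuum model of acetonitrile it is 11.7 kcal/mol; that makes a shift of +2.5 kcal/mol. Taking the 338 counted steps of the class together, eight of ten shifts lie from +2.3 kcal/mol to +3.7 kcal/mol, around a median of +3.0 kcal/mol; this step is one of the counted; it lies within that span. Should a further step of the class come up, the barrier in the conductor-like model of acetonitrile is estimated as the one in the gas phase plus 3.0 kcal/mol, in most cases within 0.7 kcal/mol (so far does the span reach from its median); the margin speaks of the shift alone and leaves open whether the continuum model is right. This step's barrier by the rule is 9.2 kcal/mol plus 3.0 kcal/mol, which is 12.2 kcal/mol, beside 11.7 kcal/mol computed in the conductor-like model of acetonitrile, and that leaves 0.5 kcal/mol, inside the margin; with nothing added the gap would be 2.5 kcal/mol.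

How often such an estimate holds was counted on some computed cases of the class; for further cases it may hold less often.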